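How high is the barrier of the step `Fc1cc(F)cc([C:6]2=[CH:4][C@@H:1]3O[C@H:2]2[CH:8]=[CH:3]3)c1>>Fc1cc(F)cc(-[c:6]2[cH:4][cH:1]o[cH:2]2)c1.[CH:3]#[CH:8]`, and which numbers can be quoted for it?

C6 carries the difluorophenyl group and is double-bonded to C4. C1 and C2 are the bridgeheads, joined by the ring oxygen, and each bears one hydrogen. C4 stands next to C1, and C6 stands next to C2. The other bridge holds C3 and C8, which carry only hydrogen and share a double bond. Two bonds must break, C1-C3 and C2-C8, and the unit of C3 and C8 leaves as the alkyne. In the ring that stays, C1-C4 and C6-C2 gain double-bond character and C4-C6 drops to a single bond, which gives the furan. As drawn, from left to right, this step is a retro-Diels-Alder loss of an alkyne from a 7-oxanorbornadiene to a furan.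

The forecaster reasoned that the main cost would be the breaking of two carbon-carbon single bonds while the triple bond and the furan ring would be only partly formed. The forecaster reasoned that the forming triple bond would be bent at the transition state, and that this would add to the cost. The whole step should restore the furan ring, but it should also turn two sigma bonds into pi bonds. The forecaster concluded that the products would lie above the reactant in electronic energy.

Energies are given in electronic energy at ωB97M-V/def2-TZVP//B3LYP-D3(BJ)/def2-SVP in the gas phase, unless something else is named, and a barrier is counted from the reactant at its lowest located minimum. The saddle point of this step presents a barrier in electronic energy above the reactant at its lowest located minimum at ωB97M-V/def2-TZVP//B3LYP-D3(BJ)/def2-SVP in the gas phase that comes to 41.6 kcal/mol. The blind forecast of 33.0 kcal/mol for the barrier in electronic energy above the reactant at its lowest located minimum at ωB97M-V/def2-TZVP//B3LYP-D3(BJ)/def2-SVP in the gas phase was 8.6 kcal/mol too low.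

Zero-point energy is the energy of vibration that a molecule keeps even in its lowest state. This first correction brings a barrier in electronic energy with zero-point energy above the reactant at its lowest located minimum at ωB97M-V/def2-TZVP//B3LYP-D3(BJ)/def2-SVP in the gas phase that comes to 38.3 kcal/mol. Moving on to enthalpy, the calculation has a barrier in enthalpy above the reactant at its lowest located minimum at ωB97M-V/def2-TZVP//B3LYP-D3(BJ)/def2-SVP in the gas phase that comes to 38.9 kcal/mol. The free energy comes next, as a barrier in free energy (harmonic, 1 atm) above the reactant at its lowest located minimum at ωB97M-V/def2-TZVP//B3LYP-D3(BJ)/def2-SVP in the gas phase that comes to 37.8 kcal/mol. A different treatment of the low modes yields a barrier in free energy (low modes after Grimme, 1 atm) above the reactant at its lowest located minimum at ωB97M-V/def2-TZVP//B3LYP-D3(BJ)/def2-SVP in the gas phase that comes to 37.8 kcal/mol. The last variable is the standard state, which gives a barrier in free energy (harmonic, 1 M) above the reactant at its lowest located minimum at ωB97M-V/def2-TZVP//B3LYP-D3(BJ)/def2-SVP in the gas phase that comes to 37.8 kcal/mol. With the low modes treated as before, the same change gives a barrier in free energy (low modes after Grimme, 1 M) above the reactant at its lowest located minimum at ωB97M-V/def2-TZVP//B3LYP-D3(BJ)/def2-SVP in the gas phase that comes to 37.8 kcal/mol.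

What remains is where the step leads. The path ends with a reaction energy in electronic energy between the minima at the two ends of the path at ωB97M-V/def2-TZVP//B3LYP-D3(BJ)/def2-SVP in the gas phase that comes to 13.9 kcal/mol. The same path also shows a reaction energy in electronic energy between the minima at the two ends of the path at B3LYP-D3(BJ)/def2-SVP in the gas phase that comes to 12.1 kcal/mol. The two sides give a reaction energy in electronic energy between the separate, relaxed molecules of the two sides at ωB97M-V/def2-TZVP//B3LYP-D3(BJ)/def2-SVP in the gas phase that comes to 16.2 kcal/mol. The blind forecast of 10.0 kcal/mol for the reaction energy in electronic energy between the separate, relaxed molecules of the two sides at ωB97M-V/def2-TZVP//B3LYP-D3(BJ)/def2-SVP in the gas phase was 6.2 kcal/mol too low.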